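`COc1ccc([N+:9]([BH3-:1])=[CH2:6])cc1>>COc1ccc([N:9]([BH2:1])[CH3:6])cc1`

`Fc1ccccc1[N+:9]([BH3-:1])=[CH2:6]>>Fc1ccccc1[N:9]([BH2:1])[CH3:6]`

Each of the two reactions drawn here, read from left to right, is a hydride shift from boron to carbon in the Lewis adduct of a borane and an imine.

The single change between the two structures is the aryl group on N9. The 4-methoxyphenyl member carries its methoxy group on the ring carbon opposite the one bonded to N9; the 2-fluorophenyl member carries its fluorine atom on a ring carbon adjacent to that one. Each aryl group is bonded directly to N9, one end of C6-N9, and has no bond to B1, H1 or C6. The rest of the drawing is common to both members. Each reactant is an imine whose nitrogen, N9, carries a double bond to the methylene carbon C6 and a single bond to B1, the boron of a borane unit with three hydrogens, H1 among them. N9 bears a formal positive charge and B1 a formal negative charge. In the step, B1-H1 breaks and H1-C6 forms, and C6-N9 drops to a single bond. Neither formal charge remains in the drawn products. C6 ends as a methyl carbon on N9, and B1 stays on N9 with two hydrogens. Each product is a neutral aminoborane, with the aryl group, the methyl group and the boron unit all on N9.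

The level and the medium stay the same throughout: B3LYP-D3(BJ)/def2-SVP, in the gas phase; one set of geometries, from B3LYP-D3(BJ)/def2-SVP, serves both kinds of energy, and the harmonic frequencies come from there too; for either member a barrier is the height above the reactant at its lowest located minimum; no lower barrier is named where the two lie within 1.0 kcal/mol; the zero-point-corrected energy is the electronic energy plus the zero-point energy of the harmonic vibrations. In electronic energy the calculation gives 28.0 kcal/mol for the 4-methoxyphenyl member and 26.3 kcal/mol for the 2-fluorophenyl member; the gap is 1.7 kcal/mol, and the lower barrier is the 2-fluorophenyl member's. In the zero-point-corrected energy one finds a barrier of 26.4 kcal/mol for the 4-methoxyphenyl member and of 24.8 kcal/mol for the 2-fluorophenyl member: the two lie 1.6 kcal/mol apart, and the 2-fluorophenyl member has the lower barrier. The 4-methoxyphenyl member's barrier moves by -1.6 kcal/mol from electronic energy to the zero-point-corrected energy, the 2-fluorophenyl member's by -1.5 kcal/mol: the gap (the 2-fluorophenyl member's barrier less the 4-methoxyphenyl member's) goes from -1.7 kcal/mol to -1.6 kcal/mol and so moves by 0.1 kcal/mol. With 130 pairs of 95 reactions of this class counted, by size, the median move is 1.4 kcal/mol for a barrier and 0.2 kcal/mol for a gap, and eight gaps of ten move by 0.4 kcal/mol or less; 83 of the pairs have a gap that is called in electronic energy: in the zero-point-corrected energy the order is kept in 80 of these, turned round in none and too close to call in 3; this pair is among those counted. Where a further pair of the class comes in, the gap in the zero-point-corrected energy is usually found within 0.4 kcal/mol of the gap in electronic energy; the barriers themselves move at least twice as far: 1.4 kcal/mol in the median against 0.2 kcal/mol; these numbers leave aside how near the harmonic treatment comes to the truth. For this pair the gap's move is 0.1 kcal/mol: within the 0.4 kcal/mol that covers eight cases of ten; the 2-fluorophenyl member has the lower barrier in electronic energy and in the zero-point-corrected energy alike: the order holds.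

How often such an estimate holds was counted on some computed cases of the class; for further cases it may hold less often.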